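The question is how high the barrier of the step `c1ccc([CH:7]=[N+:5]=[N-:6])cc1.FC(F)(F)OC[C:9]#[CH:2]>>FC(F)(F)OC[C:9]1=[CH:2][C@@H:7](c2ccccc2)[N:5]=[N:6]1` stands, and how that figure depends on what is counted and from where.

In the diazo partner, C7 carries the phenyl ring and one hydrogen, with N5 and the terminal N6 beyond it. In the alkyne, C2 carries a hydrogen and C9 carries the methylene group that bears the trifluoromethyl ether. Two bonds form, C7-C2 and N6-C9, and they close a five-membered ring of C7, N5, N6, C9 and C2 in the product. C7-N5 drops to a single bond, and C2-C9 drops from a triple to a double bond. As drawn, from left to right, this step is a 1,3-dipolar cycloaddition of a diazo compound to an alkyne.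

The forecaster judged both partners otherwise unactivated. It reasoned that the phenyl ring on C7 should raise the barrier slightly by delocalizing the dipole. It thought the ether group on C9 would activate the alkyne somewhat. It guessed the barrier from these points. The forecaster reasoned that the new sigma bonds should outweigh the pi bonds lost, and it expected a step that releases energy. It also expected the saturated C7 to cost the product some stabilisation.

For all that comes now, the level is ωB97M-V/def2-TZVP//B3LYP-D3(BJ)/def2-SVP in the gas phase, the energies are given in electronic energy and a barrier is counted from the separated molecules, unless something else is named. The calculation arrives at a 12.9 kcal/mol barrier above the separated molecules, in electronic energy at ωB97M-V/def2-TZVP//B3LYP-D3(BJ)/def2-SVP in the gas phase. The blind forecast of 15.0 kcal/mol for the barrier in electronic energy above the separated molecules at ωB97M-V/def2-TZVP//B3LYP-D3(BJ)/def2-SVP in the gas phase came out 2.1 kcal/mol too high.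

The kind of energy comes next, starting from this bare electronic value. Zero-point energy brings a 13.7 kcal/mol barrier above the separated molecules, in electronic energy with zero-point energy at ωB97M-V/def2-TZVP//B3LYP-D3(BJ)/def2-SVP in the gas phase. Enthalpy brings a 13.4 kcal/mol barrier above the separated molecules, in enthalpy at ωB97M-V/def2-TZVP//B3LYP-D3(BJ)/def2-SVP in the gas phase. The step to free energy brings a 25.3 kcal/mol barrier above the separated molecules, in free energy (harmonic, 1 atm) at ωB97M-V/def2-TZVP//B3LYP-D3(BJ)/def2-SVP in the gas phase. Treating the low modes separately brings a 27.1 kcal/mol barrier above the separated molecules, in free energy (low modes after Grimme, 1 atm) at ωB97M-V/def2-TZVP//B3LYP-D3(BJ)/def2-SVP in the gas phase.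

For a dissolved species, the standard state is the fixed reference concentration at which its free energy is quoted. The molar reference brings a 23.4 kcal/mol barrier above the separated molecules, in free energy (harmonic, 1 M) at ωB97M-V/def2-TZVP//B3LYP-D3(BJ)/def2-SVP in the gas phase. With the low-mode treatment, the same reference brings a 25.2 kcal/mol barrier above the separated molecules, in free energy (low modes after Grimme, 1 M) at ωB97M-V/def2-TZVP//B3LYP-D3(BJ)/def2-SVP in the gas phase.

The second question is the starting point of the count. The minimum at the reactant end of the path is a zero of its own, and the calculation places there a 17.2 kcal/mol barrier above the complex of the two partners, in electronic energy at ωB97M-V/def2-TZVP//B3LYP-D3(BJ)/def2-SVP in the gas phase. Its free-energy counterpart is a 19.3 kcal/mol barrier above the complex of the two partners, in free energy (low modes after Grimme, 1 M) at ωB97M-V/def2-TZVP//B3LYP-D3(BJ)/def2-SVP in the gas phase. Counted from the complex of the two partners the barrier in electronic energy at B3LYP-D3(BJ)/def2-SVP in the gas phase is 5.6 kcal/mol higher than counted from the separated molecules. One caution: in a basis of this size each partner borrows the other's basis functions once the two are close, which lowers the complex and the transition state by a few kcal/mol against the separated molecules (basis-set superposition).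

The step leads to the ring. The two sides differ by a reaction energy of -55.5 kcal/mol between the separate, relaxed molecules of the two sides, in electronic energy at ωB97M-V/def2-TZVP//B3LYP-D3(BJ)/def2-SVP in the gas phase. The blind forecast of -40.0 kcal/mol for the reaction energy in electronic energy between the separate, relaxed molecules of the two sides at ωB97M-V/def2-TZVP//B3LYP-D3(BJ)/def2-SVP in the gas phase came out 15.5 kcal/mol too high. The path has a reaction energy of -51.3 kcal/mol between the minima at the two ends of the path, in electronic energy at ωB97M-V/def2-TZVP//B3LYP-D3(BJ)/def2-SVP in the gas phase. The geometry level has a reaction energy of -46.5 kcal/mol between the minima at the two ends of the path, in electronic energy at B3LYP-D3(BJ)/def2-SVP in the gas phase.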